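`C[c:5]1[n:8][n:4](C#N)[c:2](=O)[o:3]1`

A methyl group sits on C5 of the ring, a cyano group on N4, and a carbonyl oxygen on C2: `C[c:5]1[n:8][n:4](C#N)[c:2](=O)[o:3]1>>C[C:5]#[N+:8][N-:4]C#N.O=[C:2]=[O:3]`.

The step drawn here, read from left to right, is a loss of carbon dioxide from a 1,3,4-oxadiazol-2(3H)-one to a nitrile imine.

What is each molecule? The reactant `Cc1nn(C#N)c(=O)o1` is a ring of five atoms. The product side holds two molecules: the open chain `CC#[N+][N-]C#N` and carbon dioxide, `O=C=O`.

Which bonds are gone? C5-O3 breaks and N4-C2 breaks. C2 and O3 end up in carbon dioxide, and C5, N8 and N4 in the chain.

Which bonds are new? No pair of atoms is newly joined. C2-O3 rises to a double bond. C5-N8 is drawn as a triple bond in the chain.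

What charges does the drawing show? The reactant has no formal charge. In the chain, N8 bears a formal positive charge and N4 a formal negative charge.

A reaction energy here is the product side's energy less the reactant side's, taken between the separate, relaxed molecules of the two sides; in this class one molecule becomes two; energies, geometries and harmonic frequencies alike come from B3LYP-D3(BJ)/def2-SVP, gas phase; each species counts as an ideal gas at 1 atm, 298.15 K.

This step's reaction energy: 32.7 kcal/mol in electronic energy, 16.2 kcal/mol in free energy; the correction is -16.5 kcal/mol.

By itself the entropy term is -14.2 kcal/mol: each of the two products has translation and rotation of its own, where the one reactant had a single share; beside the entropy term stands -2.3 kcal/mol of zero-point energy and thermal enthalpy.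

Leaving the class aside and counting all 8,144 computed steps in which one molecule becomes two, none larger than 24 non-hydrogen atoms, -15.1 kcal/mol is the median correction, and from -17.1 kcal/mol to -13.3 kcal/mol lie four in five; so a step of no known class is estimated by its electronic reaction energy less 15.1 kcal/mol, with 2.0 kcal/mol as the margin. That margin comes from the steps counted, most of which lose a small molecule, and does not hold for every class: many steps that split a molecule take off about 18 kcal/mol.

The 111 steps counted for this class have their median correction at -16.4 kcal/mol, and four in five of the corrections lie between -16.9 kcal/mol and -15.7 kcal/mol; the step told here stands inside that range.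

Knowing the class sharpens the estimate: take 16.4 kcal/mol off the electronic reaction energy of a further step to reach the one in free energy, margin 0.7 kcal/mol, as far as that range reaches from the median; both margins are on the correction between the two kinds of energy, neither on the level's own error.

On this step, by the count of molecules alone, 32.7 kcal/mol less 15.1 kcal/mol gives 17.6 kcal/mol, 1.4 kcal/mol from the computed 16.2 kcal/mol: inside the count's margin of 2.0 kcal/mol.

By the class's median, 32.7 kcal/mol less 16.4 kcal/mol, the estimate for this step is 16.3 kcal/mol: a gap of 0.1 kcal/mol to the computed 16.2 kcal/mol, inside the class's margin of 0.7 kcal/mol; here the class's rule comes nearer.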